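The forecaster thought first of the carbon chain that the two structures share. The step as drawn is `COC(=O)c1ccc([C:6](=[CH2:3])/[CH:5]=[CH:1]\[CH3:8])cc1>>COC(=O)c1ccc(/[C:6]([CH3:3])=[CH:5]/[CH:1]=[CH2:8])cc1`. As drawn, from left to right, this step is a [1,5]-sigmatropic hydrogen shift. Read from the drawing, the methyl carbon C8 at one end of the chain gives up H8, and the methylene carbon C3 at the other end takes it. H8-C8 breaks and H8-C3 forms. C8-C1 rises to a double bond and C5-C6 rises to a double bond, while C1-C5 drops to a single bond and C6-C3 drops to a single bond. The ring that carries the ester group stands on C6 in both structures, and C6 is an interior carbon of the chain. C3 becomes a methyl carbon and C8 becomes a methylene end, so the two ends of the chain trade roles.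

The forecaster pictured a closed cycle of the atoms H8, C8, C1, C5, C6 and C3, with H8 shared between the two end carbons. It assumed that the cis arrangement about C1-C5 would bring C8 near C3. It reasoned that a carbon-hydrogen bond partly broken in a constrained ring would set the height of the barrier. It expected the ring on C6 to lower that height only slightly by stabilizing the delocalized array. The forecaster inferred a figure for the barrier from these two points. For the lengths, it reasoned that the product would be the more stable isomer. It expected the more substituted internal double bond to give the product that advantage. It therefore expected H8-C8 to be slightly shorter than H8-C3 at the transition state. The forecaster thought the difference would be small. It judged that the transition state would be central.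

The calculation can be taken in turn: the height of the climb, then the lengths, then the bonding at the saddle point. Unless something else is named, barriers are counted from the minimum at the reactant end of the path and given in electronic energy, in the gas phase, at ωB97X-D/def2-TZVP//B3LYP-D3(BJ)/def2-SVP. For this shift the calculation gives a barrier that comes to 36.4 kcal/mol above the minimum at the reactant end of the path, in electronic energy at ωB97X-D/def2-TZVP//B3LYP-D3(BJ)/def2-SVP in the gas phase. The blind forecast of 33.0 kcal/mol for the barrier in electronic energy above the minimum at the reactant end of the path at ωB97X-D/def2-TZVP//B3LYP-D3(BJ)/def2-SVP in the gas phase proved 3.4 kcal/mol too low.

Next comes the position of the hydrogen between its two carbons. The optimised saddle point has H8-C3 at 1.43 Å at the transition state. The forecast of 1.45 Å for H8-C3 proved 0.02 Å too long, which counts as a hit. The carbon that H8 departs from starts with H8-C8 at 1.10 Å at the reactant end of the path, and the saddle point has H8-C8 at 1.43 Å at the transition state. The forecast of 1.40 Å for H8-C8 proved 0.03 Å too short, which counts as a hit. On the other side of the saddle point, the new bond ends as H8-C3 at 1.10 Å at the product end of the path.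

Bond orders and charges add detail to these distances. The charges are IAO charges and the bond orders are of Wiberg's kind, in the IAO basis, at B3LYP-D3(BJ)/def2-SVP. The saddle point has H8-C3 with a bond order of 0.46 at the transition state and H8-C8 with a bond order of 0.46. Along the carbon chain stand C8-C1 with a bond order of 1.37 and C5-C6 with a bond order of 1.37. Beside them stand C1-C5 with a bond order of 1.49 and C6-C3 with a bond order of 1.34.

The three atoms at the centre of the shift carry charges that can be compared directly. The migrating hydrogen has 0.14 e on H8 at the reactant end of the path and 0.15 e on H8 at the transition state. The carbon it departs from has -0.39 e on C8 at the reactant end of the path and -0.35 e on C8 at the transition state. The carbon it approaches has -0.29 e on C3 at the reactant end of the path and -0.35 e on C3 at the transition state.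

How far have the bonds come at the saddle point? H8-C3 stands at 49% of its change in bond order, and H8-C8 stands at 52% of its change in bond order. On average the two forming and breaking bonds stand at 50% of their change in bond order, with a synchronicity of 0.97 at the transition state. Along the path the bonds change in one stage. The blind forecast that the transition state would be central holds: the transition state is central.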